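The same bonds hold on both sides of this step, and the same rings: the indolizine core, the chlorophenyl group on its methylene link, the pyridine ring. Here is the molecule, a keto amide on an indolizine: `c1c(ccc(Cc2n3c(cccc3)c(c2)[C:2]([C:4]([NH:5][c:8]2cncc[cH:1]2)=[O:6])=[O:7])c1)Cl`. What happens here is a rotation about the carbon-nitrogen bond in an N-aryl amide. I keep my eye on C4-N5, with O6 on C4, and with H5 and C8 on N5. Energies and coordinates were taken from OrbMol v2, which is a neural network potential.

The forecaster began from the familiar secondary amide arrangement, with the aryl carbon C8 on the side of O6, H5 toward the ketone carbon C2, and a weak contact from H5 to O7 if the carbonyls sat opposed. The end form put the pyridine ring beside the ketone and its indolizine group, which lost that contact, aligned the dipoles less well and forced the ring or the dicarbonyl to turn out of the way. The forecaster took the cost of the change in a plain anilide and added a little for the lost contact and the crowding. For the barrier, the reasoning was that the overlap of the nitrogen lone pair with C4-O6 had to break. The electron-poor pyridine ring competed for that lone pair and weakened the partial double bond, while the neighbouring ketone made C4 hungrier for donation and destabilised the saddle point through its dipole. The forecaster judged the barrier at or below that of simple alkyl amides, and it expected C4-N5 to lose its double-bond character and stretch at the transition state.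

Now the calculation. The potential was trained to match ωB97M-V/def2-TZVPD. I start with the energies. Counting starts at the starting minimum, with gas-phase electronic energy. The path tops out at a saddle point 22.4 kcal/mol above the start. The path began from one initial conformer. The guess for the barrier, 16.5 kcal/mol, was 5.9 kcal/mol too low. The end lies 6.8 kcal/mol above the start. On end minus start the forecaster offered 5.5 kcal/mol, which is 1.3 kcal/mol too low. From the end, I read off a barrier of 15.6 kcal/mol for the way back.

Next I follow the atoms. C8 and H5 trade places: C8 is on the side of O6 at the start, H5 at the end. At the start the torsion angle O6-C4-N5-H5 is about 180°, at the transition state 70°, at the end about 5°. The torsion O6-C4-N5-C8 runs from about 0° at the start to -59° in the transition structure and to about -170° at the end. At the saddle point C8 and H5 straddle the carbonyl plane and lean toward O6.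

I turn to the bond itself. C4-N5 runs from 1.35 Å at the start to 1.44 Å in the transition state and to 1.36 Å at the end. For the axis at the transition state the guess was 1.43 Å, 0.01 Å too short. I check the nitrogen. The sum of the three bond angles at N5 moves from 360° through about 340° at the transition state to 360°. I check the oxygens. At the saddle point C4-O6 comes to 1.20 Å; it is 1.22 Å at the start and 1.22 Å at the end. H5···O7 passes from 2.0 Å at the start to 3.7 Å in the transition structure and to 3.8 Å at the end.

The bonds on either side join in. A turn about N5-C8 comes with the motion. The tilt about N5-C8, counted from flat, reads about 45° at the transition state, against about 5° at the start and about 40° at the end. A turn about C4-C2 comes with the motion. At the saddle point the twist about C4-C2 (zero when flat) comes to about 50°; it is about 0° at the start and about 55° at the end. I note one path left open. Only one of the two ways over the top was computed.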